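`C#[C:4][O:9]/[N:3]=[CH:2]\C`

On the oxygen O9 of the reactant sits an ethynyl group, joined through C4, the inner carbon of the carbon-carbon triple bond; the other neighbour of O9 is the nitrogen N3, and next to N3 stands C2, which bears one hydrogen and a methyl group. The reaction as drawn is `C#[C:4][O:9]/[N:3]=[CH:2]\C>>C#[C:4]/[N+:3]([O-:9])=[CH:2]/C`. The class of this step gathers steps that start from one molecule, drawn from two public data sets and recomputed at one level, in each of which, as here, a carbon-nitrogen bond forms and a carbon-oxygen bond breaks. Of a structure only the changing bonds, and which of them have an atom in common, decide on membership; 10 non-hydrogen atoms is the largest member's size. The reactant is an open chain of six non-hydrogen atoms, uncharged at every atom as drawn, with the triple bond at one end of the chain and the methyl group at the other. Beyond C4 the triple bond ends in a carbon bearing one hydrogen, and O9 and N3 each have two neighbours. The ethynyl group shifts from O9 to N3: the N3-C4 bond forms and the O9-C4 bond breaks. At the saddle point three of the four labelled atoms form a ring, and the fourth labelled atom lies outside it. The product `C#[C:4]/[N+:3]([O-:9])=[CH:2]/C` is a nitrone: N3 now bears the ethynyl group through C4 and carries a formal positive charge, while O9 has N3 as its one neighbour and carries a formal negative charge. B3LYP-D3(BJ)/def2-SVP, gas phase, for energies, geometries and harmonic frequencies alike; in this class one molecule passes through the saddle point, and both barriers count from the minimum at the reactant end of the path. Zero-point energy is what a molecule's vibrations keep at absolute zero; a barrier takes in its change from starting point to saddle point. With zero-point energy the barrier of this step reads 56.8 kcal/mol, in electronic energy 58.5 kcal/mol: they differ by the correction, -1.7 kcal/mol. In the 111 steps counted for this class the median correction is -1.9 kcal/mol, four in five from -2.2 kcal/mol to -1.4 kcal/mol; this step's correction lies inside that range. With 1.9 kcal/mol taken off, the electronic barrier met the barrier with zero-point energy within 0.5 kcal/mol in at least four of five counted steps; the same serves for a further step of the class. The rule's answer for this step is 56.6 kcal/mol, the calculated barrier 56.8 kcal/mol; they part by 0.2 kcal/mol: inside the margin.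

How often such an estimate holds was counted on some computed cases of the class; for further cases it may hold less often.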